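`Cl[C:4]1=[CH:1][CH:6]=[CH:8]C1.FC(F)[CH:9]=[O:3]`

The one spot that changes in this series is the group on C4, and four groups are tried there: chloro, methoxy, ethyl and methyl. The partner stays the same every time, the aldehyde `O=CC(F)F`, and so does the rest of the ring. I start with the chloro case, the diene `ClC1=CC=CC1`, drawn with its labels: `Cl[C:4]1=[CH:1][CH:6]=[CH:8]C1.FC(F)[CH:9]=[O:3]>>FC(F)[C@H:9]1[C@H:8]2C[C@:4](Cl)([CH:1]=[CH:6]2)[O:3]1`. The other three dienes are `COC1=CC=CC1` for methoxy, `CCC1=CC=CC1` for ethyl and `CC1=CC=CC1` for methyl.

Here is what I read off the drawing, and it is shared by all four. The diene ring has five atoms: C4, C1, C6, C8 and a methylene carbon. Its double bonds are C1-C4 and C8-C6, and C6-C1 joins them. On the aldehyde, C9 carries the difluoromethyl group and a double bond to O3. Two bonds form, C8-C9 and C4-O3. C9-O3 drops to a single bond. C1-C4 and C8-C6 each drop to a single bond, and C6-C1 rises to a double bond. At the transition state the reacting atoms form a ring of six atoms. In the product the methylene carbon bridges C4 and C8, and C4 holds both O3 and the group we are varying.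

That last point is what makes the series interesting to me. The group is attached directly to a reacting atom: it sits on the diene carbon that picks up the aldehyde oxygen. The other diene end, C8, carries a hydrogen in every member and picks up C9. Sorted by the atom attached to C4, the four fall into three kinds. Ethyl and methyl are attached through carbon, methoxy through oxygen, and chloro through chlorine itself.

So the practical questions are these. How high is the barrier for each diene? Do the two groups attached through carbon sit side by side? What else moves from member to member along with the barrier?

Unless something else is named, an energy here is an electronic energy at ωB97M-V/def2-TZVP on geometries from B3LYP-D3(BJ)/def2-SVP in the gas phase and a barrier is counted from the separated molecules. The members are compared by their exo transition states, and the endo ones are left out. For the four dienes with this aldehyde, in rising order of the barrier in electronic energy above the separated molecules at ωB97M-V/def2-TZVP//B3LYP-D3(BJ)/def2-SVP in the gas phase: the methoxy member, 8.0 kcal/mol; the methyl member, 11.3 kcal/mol, and the ethyl member, 11.6 kcal/mol, about the same; the chloro member, 14.1 kcal/mol. Across the series the calculation has a range of 6.1 kcal/mol between the lowest and the highest value of the barrier in electronic energy above the separated molecules at ωB97M-V/def2-TZVP//B3LYP-D3(BJ)/def2-SVP in the gas phase in the series. The method behind the geometries comes out with a range of 5.0 kcal/mol between the lowest and the highest value of the barrier in electronic energy above the separated molecules at B3LYP-D3(BJ)/def2-SVP in the gas phase in the series.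

Next I want to look at the overall energy of the reaction, the thing a synthetic chemist checks once the barrier is known. How much energy does each member give back on reaching its product? In rising order of the reaction energy in electronic energy between the separate, relaxed molecules of the two sides at ωB97M-V/def2-TZVP//B3LYP-D3(BJ)/def2-SVP in the gas phase: the ethyl member, -21.0 kcal/mol, and the methoxy member, -20.9 kcal/mol, and the methyl member, -20.8 kcal/mol, about the same; the chloro member, -18.9 kcal/mol.

Now the bonds at the transition state. The charges are IAO charges and the bond orders are of Wiberg's kind, in the IAO basis, at B3LYP-D3(BJ)/def2-SVP. Which of the two new bonds has come further, and does the group on C4 alter the answer? At the transition state of the methoxy member, C8-C9 is further along than C4-O3, and at the transition state of the chloro member, C8-C9 is further along than C4-O3. For the two groups attached through carbon, at the transition state of the methyl member, C4-O3 is less advanced than C8-C9, and at the transition state of the ethyl member, C4-O3 is less advanced than C8-C9.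

I would like those statements in figures, starting with the carbon-carbon bond on the side away from the group. Here C8-C9 has made 53% of its change in bond order at the transition state of the methoxy member, and C8-C9 has made 55% of its change in bond order at the transition state of the chloro member. Turning to the pair attached through carbon, C8-C9 has made 52% of its change in bond order at the transition state of the methyl member, and C8-C9 has made 52% of its change in bond order at the transition state of the ethyl member. The bond at the carbon that carries the group is the one to read next: in rising order of the share of its change in bond order that C4-O3 has made at the transition state: the methoxy member, 21%; the chloro member, 27%, and the ethyl member, 29%, and the methyl member, 29%, about the same.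

How wide is the gap between the diene carbon and the aldehyde oxygen in each optimised structure? Two of the structures have C4-O3 at 2.28 Å at the transition state of the methoxy member and C4-O3 at 2.22 Å at the transition state of the chloro member. The other two have C4-O3 at 2.19 Å at the transition state of the methyl member and C4-O3 at 2.18 Å at the transition state of the ethyl member.

Where does each transition state lie along the path from dienes to products? The transition state of the methoxy member is early, and the transition state of the chloro member is central. For the remaining pair, the transition state of the methyl member is central, and the transition state of the ethyl member is central.

The last thing I check is charge, at the two atoms that meet next to the group. On the aldehyde side, in rising order of the charge on O3 at the transition state: the methoxy member, -0.53 e; the chloro member, -0.50 e, and the methyl member, -0.50 e, and the ethyl member, -0.49 e, about the same. Then comes the diene carbon that carries the group. In rising order of the charge on C4 at the transition state: the chloro member, 0.10 e; the ethyl member, 0.16 e, and the methyl member, 0.16 e, about the same; the methoxy member, 0.32 e. Does the barrier go along with the charge on C4 at the transition state? Among the four members, in every pair that differs in both, the lower barrier in electronic energy above the separated molecules at ωB97M-V/def2-TZVP//B3LYP-D3(BJ)/def2-SVP in the gas phase goes with the more positive charge on C4 at the transition state.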